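Read from left to right, the step is drawn as `C[N+:6]([C-:4](c1cc(F)cc(F)c1)[CH:2]=[CH2:8])=[CH2:3]>>C[N:6]1[C:4](c2cc(F)cc(F)c2)=[CH:2][CH2:8][CH2:3]1`. As drawn, from left to right, this step is a 1,5-electrocyclisation of a C-vinyl azomethine ylide. In the reactant, N6 carries a formal positive charge and has three carbon partners: a methyl group, the methylene carbon C3 through a double bond, and C4 through a single bond. C4 carries the formal negative charge. Its two further substituents are a phenyl ring bearing two fluorine atoms, each meta to the ring carbon bonded to C4, and a vinyl group, in which C2 is double-bonded to the methylene carbon C8. C3 and C8 each carry two hydrogens and have no other substituent. Between these two methylene ends, the new bond C3-C8 forms. N6-C3 drops to a single bond, C2-C8 drops to a single bond, and C4-C2 rises to a double bond. The product has no formal charges and contains a five-membered ring made up of N6, C4, C2, C8 and C3. The geometries are those optimised in the gas phase, and a solvent model enters by single-point energies on them; one level serves throughout, B3LYP-D3(BJ)/def2-SVP, and the energies are electronic; a barrier is counted from the reactant at its lowest located minimum. In a conductor-like polarizable continuum model of acetonitrile this step's barrier is 11.0 kcal/mol; in the SMD (solvation model based on density) continuum model of acetonitrile it is 10.5 kcal/mol, and the shift is -0.5 kcal/mol. Looking at all 169 counted steps of this class, the median shift of the barrier is -0.5 kcal/mol; eight of ten lie between -0.6 kcal/mol and -0.3 kcal/mol; this step is one of the counted; it lies within that span. If a further step of this class is in question, take 0.5 kcal/mol off the value in the conductor-like model of acetonitrile, and the result estimates that step's barrier in the SMD model of acetonitrile; the margin that goes with the estimate is 0.2 kcal/mol (so far does the span reach from its median); the margin takes up the spread of the shift: how near a continuum model comes to a real solvent is another matter. For the step at hand, 11.0 kcal/mol less 0.5 kcal/mol gives 10.5 kcal/mol, the very value computed in the SMD model of acetonitrile, to the tenth; had nothing been taken off, 0.5 kcal/mol would lie between the two.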